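The reaction as drawn is `COC(=O)[N-:1]/[N+:2](C)=[N:9]/C.CC(=O)O[CH:3]=[CH2:4]>>COC(=O)[N:1]1[N:2](C)[N:9](C)[CH2:4][C@@H:3]1OC(C)=O`, and the bonds to be made in it are N9-C4 and N1-C3.

As drawn, from left to right, this step is a 1,3-dipolar cycloaddition of an azimine to an alkene.

The left side holds two molecules. The azimine `C/[N:9]=[N+:2](\C)[N-:1]C(=O)OC` is an open chain of three nitrogens, N1, N2 and N9. N1 carries a methoxycarbonyl group and a formal negative charge. N2, the middle atom of the chain, carries a methyl group and a formal positive charge, and a double bond joins it to N9. N9 carries a methyl group of its own. The alkene `[CH2:4]=[CH:3]OC(C)=O` has C3 and C4 as its two doubly bonded carbons: C3 bears one hydrogen and, through oxygen, an acetoxy group, and C4 is a methylene end with two hydrogens.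

The right side holds one molecule, `COC(=O)[N:1]1[C@@H:3](OC(C)=O)[CH2:4][N:9](C)[N:2]1C`, a saturated five-membered ring of three nitrogens and two carbons. In it, the new bond N9-C4 joins the methyl-bearing end of the chain to the methylene carbon, and the new bond N1-C3 joins the nitrogen with the methoxycarbonyl group to the carbon with the acetoxy group. N9-N2 drops to a single bond, and C4-C3 drops to a single bond. No bond is drawn as breaking. The formal charges on N1 and N2 are gone on the product side, where N1, N2 and N9 are each neutral nitrogens with three neighbours. C3 is a stereocentre in the product, drawn with a defined configuration, and its four neighbours are hydrogen, the acetoxy oxygen, N1 and C4.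

The geometries come from B3LYP-D3(BJ)/def2-SVP and stay the same at both levels; the energies are electronic, in the gas phase; a reaction energy is the difference between the separate, relaxed molecules of the two sides. This step's reaction energy is -50.1 kcal/mol at B3LYP-D3(BJ)/def2-SVP and -40.9 kcal/mol at B3LYP-D3(BJ)/def2-TZVP; the shift is +9.2 kcal/mol. Over 232 counted steps of this class, the same change of level shifts the reaction energy by +10.0 kcal/mol in the median, by +8.5 kcal/mol to +11.5 kcal/mol in eight of ten; among those counted, this step lies inside that span. For a further step of this class, the class's rule gives that step's reaction energy at B3LYP-D3(BJ)/def2-TZVP as the one at B3LYP-D3(BJ)/def2-SVP plus 10.0 kcal/mol, usually to within 1.5 kcal/mol, as far as that span reaches from the median; such a margin covers the move from one level to the other and says nothing of the error left at the second. For this step the rule yields -50.1 kcal/mol plus 10.0 kcal/mol, that is -40.1 kcal/mol, where B3LYP-D3(BJ)/def2-TZVP gives -40.9 kcal/mol; the difference, 0.8 kcal/mol, is inside the margin.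

How often such an estimate holds was counted on some computed cases of the class; for further cases it may hold less often.

This step's reaction energy is better taken from ωB97M-V/def2-TZVP, which on the same geometries gives -53.1 kcal/mol.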